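The forecaster could see the two drawn structures, the list of bonds that change, and the method to be used. It could see no energy, no distance and no geometry from the calculation itself.

The starting material is the amino ketone `CC(=O)C(C)(N)CC(C)C`, and the product is the cyclobutanol `CC1(C)CC(C)(N)C1(C)O`. With labels the step reads `CC(N)(C[CH:8](C)C)[C:3](C)=[O:7]>>CC1(N)C[C:8](C)(C)[C:3]1(C)[OH:7]`. C8 is the carbon that carries two methyl groups and the hydrogen H8. C3 is the carbonyl carbon and O7 its oxygen. Between C8 and C3 lie a methylene carbon and the carbon that bears the amino group, so joining C8 to C3 closes a ring of four carbons. In the same step C8-C3 forms, O7-H8 forms, C8-H8 breaks, and C3-O7 drops to a single bond.

The forecaster reasoned that the hydrogen would move to oxygen while the two carbons join, all in one event. It expected the barrier to contain both the cost of moving the hydrogen and the cost of building a small ring. The forecaster thought that the methyl groups on C8 would weaken the bond to H8 and help the closure somewhat. It judged that this help would not be enough to make the climb an easy one. The forecaster argued that the reaction should cost energy overall, so that the transition state should look like the product. It therefore pictured the bond from C8 to H8 as already stretched, and it expected the new bond from O7 to H8 to be fairly short at that point.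

Now to the result. At the saddle point the reacting atoms C8, H8, O7 and C3 form a ring of four atoms, and the calculation gives 1.99 Å for C8-C3 and 1.30 Å for O7-H8 and 1.47 Å for C8-H8 at the transition state. For reference, the calculation gives a C8-H8 distance of 1.11 Å at the reactant end of the path, and on the other side it gives an O7-H8 distance of 0.97 Å at the product end of the path and a C8-C3 distance of 1.58 Å. The vibration that carries the molecule over the top has a single imaginary frequency of 1999i cm-1. Within that motion, C8-H8 makes up 55% of the stretching of the three forming and breaking bonds in the imaginary mode, and O7-H8 makes up 45% of the stretching of the three forming and breaking bonds in the imaginary mode.

How far has each bond changed at the top? A word on definitions: bond orders are Wiberg bond orders in the IAO basis and charges are IAO charges, at B3LYP-D3(BJ)/def2-SVP. By that count the calculation finds that C8-H8 stands at 77% of its change in bond order at the transition state, and that C8-C3 stands at 48% of its change in bond order. For the bond to oxygen, O7-H8 stands at 31% of its change in bond order. The calculation also finds that on average the three forming and breaking bonds stand at 52% of their change in bond order. The moving hydrogen carries a charge of 0.11 e on H8 at the reactant end of the path and then a charge of 0.37 e on H8 at the transition state.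

What does the crossing cost? For the energies, energies are given in electronic energy at ωB97M-V/def2-TZVP//B3LYP-D3(BJ)/def2-SVP in the gas phase, unless something else is named, and a barrier is counted from the minimum at the reactant end of the path. The calculation gives an 85.4 kcal/mol barrier in electronic energy above the minimum at the reactant end of the path at ωB97M-V/def2-TZVP//B3LYP-D3(BJ)/def2-SVP in the gas phase. From one end of the path to the other it gives a reaction energy of 11.2 kcal/mol in electronic energy between the minima at the two ends of the path at ωB97M-V/def2-TZVP//B3LYP-D3(BJ)/def2-SVP in the gas phase.

That leaves the items one by one. On the barrier: the blind forecast of 58.0 kcal/mol for the barrier in electronic energy above the minimum at the reactant end of the path at ωB97M-V/def2-TZVP//B3LYP-D3(BJ)/def2-SVP in the gas phase came out 27.4 kcal/mol too low. On the place of the transition state along the path: the blind forecast that the transition state would be late does not hold: this is a central transition state. On the bond to oxygen: the blind forecast of 1.20 Å for O7-H8 at the transition state came out 0.10 Å too short, which counts as a hit. On the bond being given up by carbon: the forecast of 1.40 Å for C8-H8 came out 0.07 Å too short, which counts as a hit.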